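`CC[C:7]#[N+:5][CH2-:1].C[Si](C)(C)[C:8]#[CH:2]>>CC[C:7]1=[N:5][CH2:1][C:8]([Si](C)(C)C)=[CH:2]1`

`CC[C:7]#[N+:5][CH2-:1].CC(C)(C)[C:8]#[CH:2]>>CC[C:7]1=[N:5][CH2:1][C:8](C(C)(C)C)=[CH:2]1`

Each of the two reactions drawn here, read from left to right, is a 1,3-dipolar cycloaddition of a nitrile ylide to an alkyne.

Both the trimethylsilyl member and the tert-butyl member start from the same ylide and join up in the same way. That ylide is a three-atom chain: C1 is a methylene end with the formal negative charge, N5 stands in the middle with the formal positive charge and a triple bond to C7, and C7 carries an ethyl group. The alkyne in each reaction is terminal: C2 carries a hydrogen and C8 carries the substituent. Two bonds form, C7-C2 and C1-C8. No bond breaks as drawn. C2-C8 is a triple bond in the alkyne and a double bond in the product. The one change is the group on C8: trimethylsilyl, bound through silicon, in the trimethylsilyl member, and tert-butyl, bound through its central carbon, in the tert-butyl member. In both, the group stands directly on an atom that gains a bond. Each product is a five-membered ring with one nitrogen in it. Going round that ring from C7, there is a double bond to N5, then the methylene C1, then C8 with its group, then a double bond to C2, which is joined to C7. The ethyl group stays on C7.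

Each structure is the one optimised in the gas phase, with the solvent model added by a single-point calculation; a barrier means, for both members, the height above the separated molecules; a gap is called only where it is larger than 1.0 kcal/mol; the kind of energy and the level stay the same throughout: electronic energy, at B3LYP-D3(BJ)/def2-SVP.

For the trimethylsilyl member the barrier in the gas phase is 2.7 kcal/mol, for the tert-butyl member it is 7.3 kcal/mol; the trimethylsilyl member's is the lower by 4.6 kcal/mol.

In a conductor-like polarizable continuum model of toluene one finds a barrier of 3.6 kcal/mol for the trimethylsilyl member and of 8.3 kcal/mol for the tert-butyl member; between the two lies a gap of 4.7 kcal/mol, the trimethylsilyl member being the lower.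

Going from the gas phase to the conductor-like model of toluene, the barrier of the trimethylsilyl member moves by +0.9 kcal/mol, that of the tert-butyl member by +1.0 kcal/mol; the gap, the tert-butyl member's barrier less the trimethylsilyl member's, goes from +4.6 kcal/mol to +4.7 kcal/mol: a move of 0.1 kcal/mol.

For the 242 pairs counted in this class, which 245 reactions make up, a single barrier moves by a median of 1.0 kcal/mol, the gap of a pair by a median of 0.2 kcal/mol, signs left aside; eight of ten gaps stay within 0.5 kcal/mol; taken over the 167 pairs whose gap is called in the gas phase: the same order in the conductor-like model of toluene in 159, the other order in none, too close to call in 8; the class's count takes in this pair too.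

Should a further pair of this class come up, the gap in the conductor-like model of toluene is estimated as the gap in the gas phase, plus or minus 0.5 kcal/mol in eight cases of ten; the barriers themselves move at least twice as far: 1.0 kcal/mol in the median against 0.2 kcal/mol; these numbers are on the change of medium alone, not on how true the continuum model is.

The gap of this pair moves by 0.1 kcal/mol, which lies within the 0.5 kcal/mol that covers eight cases of ten; and the order stands: the lower barrier is the trimethylsilyl member's in the gas phase and in the conductor-like model of toluene.

How often such an estimate holds was counted on some computed cases of the class; for further cases it may hold less often.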